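What has to be known first is what the drawing shows: `C[C@@H:4]([O:7]N)[C@@H:1](O)[CH2:5]O>>C[C@H:4]([CH2:5]O)[C@H:1](O)[O:7]N`. The forecaster thought of a single exchange between the neighbouring carbons C1 and C4: C5 would pass from C1 to C4 while O7 would pass from C4 to C1. The drawing itself settles the bookkeeping. On the left, C4 carries a methyl group and O7, and O7 carries the nitrogen; C1 carries a hydroxyl group and C5, the carbon of a hydroxymethyl group. On the right, C5 stands on C4 and O7 stands on C1. C4-C5 forms and C1-O7 forms, while C1-C5 breaks and C4-O7 breaks.

The forecaster pictured both migrating groups bridging the two carbons at the transition state. It reasoned that C5 would be the hard part because a saturated carbon would have no lone pair to offer in a bridge. O7 was thought to bridge more willingly, with the attached nitrogen easing its part of the motion. From that contrast the forecaster inferred a figure for the barrier. The forecaster reasoned that reactant and product were close to mirror arrangements of one another, so the transition state should sit near the middle of the path. It expected C1-C5 and C4-C5 to be stretched to similar lengths at that point, with the breaking bond a little longer.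

Three things need checking: the height of the barrier, the lengths of the two carbon-carbon bonds and the place of the transition state on the path. An energy needs its terms fixed: the level is ωB97M-V/def2-TZVP//B3LYP-D3(BJ)/def2-SVP in the gas phase and the energies are given in electronic energy, unless something else is named; a barrier is counted from the minimum at the reactant end of the path. Is there a genuine saddle point to speak of? The optimised structure has a single imaginary frequency of 821i cm-1. How high does it stand? The calculation gives a 99.6 kcal/mol barrier in electronic energy above the minimum at the reactant end of the path at ωB97M-V/def2-TZVP//B3LYP-D3(BJ)/def2-SVP in the gas phase. The blind forecast of 55.0 kcal/mol for the barrier in electronic energy above the minimum at the reactant end of the path at ωB97M-V/def2-TZVP//B3LYP-D3(BJ)/def2-SVP in the gas phase lies 44.6 kcal/mol under the calculated value. And what separates the two ends of the path? Here the figure is a -3.7 kcal/mol reaction energy in electronic energy between the minima at the two ends of the path at ωB97M-V/def2-TZVP//B3LYP-D3(BJ)/def2-SVP in the gas phase.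

What does the top of the path look like? The reacting atoms form a ring of four atoms there, and each of its sides needs its own distance. The carbon-carbon bond being made has a C4-C5 distance of 1.53 Å at the product end of the path and a C4-C5 distance of 2.14 Å at the transition state. The forecast of 2.00 Å for C4-C5 is 0.14 Å shorter than the calculated value and counts as a hit. Its breaking partner on the same migrating carbon has a C1-C5 distance of 1.53 Å at the reactant end of the path and a C1-C5 distance of 2.24 Å at the transition state. The forecast of 2.05 Å for C1-C5 is 0.19 Å shorter than the calculated value. What of the oxygen? The bond to C4 has a C4-O7 distance of 1.44 Å at the reactant end of the path and a C4-O7 distance of 2.11 Å at the transition state. The bond being made has a C1-O7 distance of 1.43 Å at the product end of the path and a C1-O7 distance of 2.32 Å at the transition state.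

Distances give one measure, and a second one is needed to place the structure on the path. By bond order is meant the Wiberg bond order in the IAO basis, by charge the IAO charge, at B3LYP-D3(BJ)/def2-SVP. Take the four reacting atoms one by one. The migrating carbon has a charge of -0.03 e on C5 at the reactant end of the path and a charge of -0.14 e on C5 at the transition state. The migrating oxygen has a charge of -0.34 e on O7 at the reactant end of the path and a charge of -0.60 e on O7 at the transition state. On the framework, the calculation assigns a charge of 0.08 e on C1 at the reactant end of the path and a charge of 0.24 e on C1 at the transition state. Its partner carbon has a charge of 0.09 e on C4 at the reactant end of the path and a charge of -0.01 e on C4 at the transition state.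

Which atoms move in the mode that crosses the saddle point? For the carbon bonds, of the stretching of the four forming and breaking bonds in the imaginary mode, C4-C5 makes up 33%, and of the stretching of the four forming and breaking bonds in the imaginary mode, C1-C5 makes up 19%. For the oxygen bonds, of the stretching of the four forming and breaking bonds in the imaginary mode, C4-O7 makes up 34%, and of the stretching of the four forming and breaking bonds in the imaginary mode, C1-O7 makes up 13%.

How much bonding remains at the top? The bond order of C4-C5 at the transition state, 0.35, is larger than that of C1-O7, 0.13, and the bond order of C1-C5 at the transition state, 0.26, and that of C4-O7, 0.24, are about the same. How evenly do the four changes run? The structure has a synchronicity of 0.65 at the transition state. Seen whole, the path has a single stage. As for the sequence, along the path C1-C5 changes before C1-O7, and along the path C4-O7 changes before C1-O7.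

What remains is the distance covered by each bond. C4-C5 has covered 35% of the way to its product bond order at the transition state, and C1-O7 has covered 12% of the way to its product bond order. C1-C5 has covered 74% of the way to its product bond order, and C4-O7 has covered 76% of the way to its product bond order. On average the four forming and breaking bonds stand at 49% of their change in bond order. The blind forecast that the transition state would be central holds: the transition state is central.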